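How high is the barrier of this step, when it seems to come with so many different numbers?

The step as drawn is `c1ccc([N+:4](=[CH2:2])[O-:7])cc1.FC(F)(F)[CH:5]=[CH2:8]>>FC(F)(F)[C@@H:5]1[CH2:2][N:4](c2ccccc2)[O:7][CH2:8]1`. On the left, N4 carries the phenyl group and a formal plus charge, O7 carries a formal minus charge, and C2 is a methylene end. On the alkene, C5 carries the trifluoromethyl group and C8 is the methylene end. Two bonds form, C2-C5 and O7-C8, so a five-membered ring closes through N4. C2-N4 drops to a single bond, and so does C5-C8.

The step drawn here, read from left to right, is a 1,3-dipolar cycloaddition of a nitrone to an alkene.

The forecaster expected the phenyl group on N4 to make the dipole a bit less reactive. It thought the trifluoromethyl group would bring a modest acceleration. The forecaster reasoned that trading two pi bonds for two sigma bonds should make the step clearly exothermic. It expected the lost conjugation between the nitrone and the phenyl group to temper that release.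

Let us fix the terms first: unless the sentence names something else, read every energy as electronic energy at ωB97M-V/def2-TZVP on geometries from B3LYP-D3(BJ)/def2-SVP in the gas phase and every barrier as measured from the separated molecules. The calculation gives this step a 5.8 kcal/mol barrier above the separated molecules, in electronic energy at ωB97M-V/def2-TZVP//B3LYP-D3(BJ)/def2-SVP in the gas phase. On that height, the blind forecast of 15.5 kcal/mol for the barrier in electronic energy above the separated molecules at ωB97M-V/def2-TZVP//B3LYP-D3(BJ)/def2-SVP in the gas phase came out 9.7 kcal/mol too high.

That is one kind of energy, and others stand beside it. The first rung of the ladder is a 7.3 kcal/mol barrier above the separated molecules, in electronic energy with zero-point energy at ωB97M-V/def2-TZVP//B3LYP-D3(BJ)/def2-SVP in the gas phase. Next comes a 6.7 kcal/mol barrier above the separated molecules, in enthalpy at ωB97M-V/def2-TZVP//B3LYP-D3(BJ)/def2-SVP in the gas phase.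

The free energy of activation is the difference in free energy between the saddle point and the starting point of the count, and it is the quantity that goes into a rate constant. The harmonic treatment yields a 20.4 kcal/mol barrier above the separated molecules, in free energy (harmonic, 1 atm) at ωB97M-V/def2-TZVP//B3LYP-D3(BJ)/def2-SVP in the gas phase. The treatment of the low modes brings a 21.4 kcal/mol barrier above the separated molecules, in free energy (low modes after Grimme, 1 atm) at ωB97M-V/def2-TZVP//B3LYP-D3(BJ)/def2-SVP in the gas phase. Turning to the standard state, the harmonic form is an 18.5 kcal/mol barrier above the separated molecules, in free energy (harmonic, 1 M) at ωB97M-V/def2-TZVP//B3LYP-D3(BJ)/def2-SVP in the gas phase. The low-mode form is a 19.5 kcal/mol barrier above the separated molecules, in free energy (low modes after Grimme, 1 M) at ωB97M-V/def2-TZVP//B3LYP-D3(BJ)/def2-SVP in the gas phase.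

So far every count began at the separated molecules. The minimum at the reactant end of the path, where the two partners form a complex, is a starting point of its own. That zero carries an 11.4 kcal/mol barrier above the complex of the two partners, in electronic energy at ωB97M-V/def2-TZVP//B3LYP-D3(BJ)/def2-SVP in the gas phase. It also carries a 13.8 kcal/mol barrier above the complex of the two partners, in free energy (low modes after Grimme, 1 M) at ωB97M-V/def2-TZVP//B3LYP-D3(BJ)/def2-SVP in the gas phase. Counted from the complex of the two partners the barrier in electronic energy at B3LYP-D3(BJ)/def2-SVP in the gas phase is 8.3 kcal/mol higher than counted from the separated molecules. Keep basis-set superposition in mind: with a double-zeta basis, partners that sit close use each other's basis functions, so the complex and the saddle point both come out a few kcal/mol too low relative to the separated molecules.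

Where does the step lead? The ring closure delivers a -35.0 kcal/mol reaction energy between the minima at the two ends of the path, in electronic energy at ωB97M-V/def2-TZVP//B3LYP-D3(BJ)/def2-SVP in the gas phase. The same path shows a -30.6 kcal/mol reaction energy between the minima at the two ends of the path, in electronic energy at B3LYP-D3(BJ)/def2-SVP in the gas phase. The two sides also have a -40.7 kcal/mol reaction energy between the separate, relaxed molecules of the two sides, in electronic energy at ωB97M-V/def2-TZVP//B3LYP-D3(BJ)/def2-SVP in the gas phase. The blind forecast of -26.0 kcal/mol for the reaction energy in electronic energy between the separate, relaxed molecules of the two sides at ωB97M-V/def2-TZVP//B3LYP-D3(BJ)/def2-SVP in the gas phase came out 14.7 kcal/mol too high.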